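Start with the drawing, and with what sits on and next to the reacting atoms: `CC(=O)O[C:1](/[CH:5]=[N:2]/C)=[C:7](\C)[CH3:8]>>CC(=O)O/[C:1](=[CH:5]/[NH:2]C)[C:7](C)=[CH2:8]`. An acetoxy group is attached at C1. A methyl group is attached at N2. C7 carries a second methyl group next to C8, and C5 carries one hydrogen. The step drawn here, read from left to right, is a [1,5] sigmatropic shift of hydrogen from a methyl group, cis to the imine carbon and facing the lone pair of nitrogen, to the nitrogen of a 1-azadiene, giving a dienamine.

What is the molecule on the left? It is `C/N=C/C(OC(C)=O)=C(C)C`, the azadiene: C7 is double-bonded to C1, C5 is double-bonded to N2, and the single bond C1-C5 links them. And on the right? You have `[CH2:8]=[C:7](C)/[C:1](=[CH:5]\[NH:2]C)OC(C)=O`, the dienamine, which ends in a methylene group at C8 on one side and in a nitrogen bearing a hydrogen on the other.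

Now follow the chain from C8 through C7, C1 and C5 to N2. H8 starts at one end of this chain and finishes at the other. Which bonds are new, and which are gone? H8-N2 is the new bond, and H8-C8 is lost. C8 starts with three hydrogens, H8 among them, and ends with two. What happens along the chain itself? C8-C7 rises to a double bond, and C7-C1 drops to a single bond. C1-C5 rises to a double bond, and C5-N2 drops to a single bond.

A reaction energy here is the product side's energy less the reactant side's, taken between the reactant and the product, each at its lowest located minimum; geometries, harmonic frequencies and energies are all computed at B3LYP-D3(BJ)/def2-SVP in the gas phase; the class is one in which one molecule becomes another; each species counts as an ideal gas at 1 atm, 298.15 K. In electronic energy the reaction energy is 5.0 kcal/mol, in free energy 6.2 kcal/mol: this step's correction comes to +1.2 kcal/mol. The entropy term alone comes to +0.4 kcal/mol: as many molecules leave as entered, and what changes is mostly vibration; the rest of the correction, +0.8 kcal/mol, is zero-point energy and thermal enthalpy. Class aside, over 14,077 computed steps in which one molecule becomes another, none larger than 26 non-hydrogen atoms, the corrections have their median at 0.0 kcal/mol; -1.7 kcal/mol to +2.8 kcal/mol holds four in five; without a class to go by, the estimate is the electronic reaction energy itself, give or take 2.8 kcal/mol. Among 71 counted steps of this class the median correction is +1.2 kcal/mol; +0.7 kcal/mol to +2.0 kcal/mol holds four in five; this step lies inside that range. To estimate the reaction energy in free energy of a further step of this class, add 1.2 kcal/mol to its electronic reaction energy and allow 0.8 kcal/mol (how far that range reaches from its median); neither margin says how accurate a reaction energy is at this level: each measures the spread of the correction. Worked on this step, the rule by the count of molecules keeps 5.0 kcal/mol; computed: 6.2 kcal/mol; 1.2 kcal/mol apart, inside the count's margin of 2.8 kcal/mol. With the class's median, 5.0 kcal/mol plus 1.2 kcal/mol, the estimate for this step, 6.2 kcal/mol, meets the computed value to the tenth; the nearer estimate is the class's.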